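How high is the barrier for the step that turns `[H]/N=[C:5](/[O:8]C)[CH:6](C)[C:4]#N` into `CC=C=N` and `COC#N`, and what does each level of theory give for it on structures optimised at a single level?

In the reactant, C5 carries the imine nitrogen with its hydrogen, the methoxy group through O8, and C6. C6 carries a methyl group, a hydrogen and the cyano group through its carbon C4. In the products, O8 sits on C4, and C6 and C5 are joined by a double bond. So O8-C4 forms, C6-C4 and C5-O8 break, and C6-C5 rises to a double bond. The cyano group leaves C6, the methoxy group leaves C5, and the two end up joined to each other. At the saddle point the reacting atoms C4, C5, C6 and O8 form a ring of four atoms.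

The saddle point and the minima on both sides were optimised at B3LYP-D3(BJ)/def2-SVP, and every other level here is a single point on those structures. Two questions are open. How high is the saddle point, and where does the product end of the path lie? And what does each further level give for these quantities?

Barriers are counted from the minimum at the reactant end of the path; unless something else is named they are given in electronic energy, in the gas phase, at B3LYP-D3(BJ)/def2-SVP. The calculation gives a barrier of 85.5 kcal/mol in electronic energy above the minimum at the reactant end of the path at B3LYP-D3(BJ)/def2-SVP in the gas phase. Beside it stands a reaction energy of 44.3 kcal/mol in electronic energy between the minima at the two ends of the path at B3LYP-D3(BJ)/def2-SVP in the gas phase.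

Next comes B3LYP/def2-SVP, which carries the same name with the dispersion term left off. Here the step has a barrier of 85.5 kcal/mol in electronic energy above the minimum at the reactant end of the path at B3LYP/def2-SVP//B3LYP-D3(BJ)/def2-SVP in the gas phase. For the two ends, this single point yields a reaction energy of 42.5 kcal/mol in electronic energy between the minima at the two ends of the path at B3LYP/def2-SVP//B3LYP-D3(BJ)/def2-SVP in the gas phase. At B3LYP-D3(BJ)/def2-SVP, in electronic energy, the D3(BJ) dispersion term moves the barrier, counted from the minimum at the reactant end of the path, by 0.0 kcal/mol, which counts as about the same.

Two levels remain, each with another functional and another basis set. The first of these single points yields a barrier of 92.7 kcal/mol in electronic energy above the minimum at the reactant end of the path at M06-2X/def2-TZVP//B3LYP-D3(BJ)/def2-SVP in the gas phase. The two ends of the step come out with a reaction energy of 45.6 kcal/mol in electronic energy between the minima at the two ends of the path at M06-2X/def2-TZVP//B3LYP-D3(BJ)/def2-SVP in the gas phase. Going from B3LYP-D3(BJ)/def2-SVP to M06-2X/def2-TZVP//B3LYP-D3(BJ)/def2-SVP, in electronic energy in the gas phase, raises the barrier, counted from the minimum at the reactant end of the path, by 7.2 kcal/mol.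

The last single point gives the step a barrier of 90.9 kcal/mol in electronic energy above the minimum at the reactant end of the path at ωB97M-V/def2-TZVP//B3LYP-D3(BJ)/def2-SVP in the gas phase. Its two ends come out with a reaction energy of 46.9 kcal/mol in electronic energy between the minima at the two ends of the path at ωB97M-V/def2-TZVP//B3LYP-D3(BJ)/def2-SVP in the gas phase. Going from B3LYP-D3(BJ)/def2-SVP to ωB97M-V/def2-TZVP//B3LYP-D3(BJ)/def2-SVP, in electronic energy in the gas phase, raises the barrier, counted from the minimum at the reactant end of the path, by 5.4 kcal/mol.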